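The bonds to be broken and made stand in the reaction as drawn, `Fc1c(F)c(F)c([C:10]2=[C:3](Cl)[C:2](=[O:7])[C:5](=[O:1])[O:8]2)c(F)c1F>>[O+:1]#[C-:5].Fc1c(F)c(F)c([C:10](=[O:8])[C:3](Cl)=[C:2]=[O:7])c(F)c1F`: O8-C5 and C5-C2 break, and no new bond forms between atoms that were apart.

As drawn, from left to right, this step is a loss of carbon monoxide from a furan-2,3-dione to an alpha-oxoketene.

The reactant `[O:1]=[C:5]1[O:8][C:10](c2c(F)c(F)c(F)c(F)c2F)=[C:3](Cl)[C:2]1=[O:7]` is a five-membered ring of O8, C10, C3, C2 and C5. Going round it, O8 is bonded to C5 and to C10, C10 is double-bonded to C3, C3 is single-bonded to C2, and C2 is single-bonded to C5, which closes the ring at O8. C2 and C5 are neighbouring carbonyl carbons: C2 carries O7, and C5 carries O1. C5 has no substituent beyond O1, O8 and C2, and C2 has none beyond O7, C3 and C5. The substituents stand on the other two carbons of the ring. C10 bears a pentafluorophenyl group, with fluorine on all five free positions of that benzene ring, and C3 bears a chlorine atom. The two breaking bonds are thus the two ring bonds at C5.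

With O8-C5 and C5-C2 gone, the ring is open and one molecule has become two. C5 departs with O1 as `[C-:5]#[O+:1]`. C5-O1 rises to a triple bond, drawn with a formal positive charge on O1 and a formal negative charge on C5. The remaining atoms of the ring form the open chain of `[O:7]=[C:2]=[C:3](Cl)[C:10](=[O:8])c1c(F)c(F)c(F)c(F)c1F`. In that chain, O8-C10 rises to a double bond, C3-C10 drops to a single bond, and C2-C3 rises to a double bond. C2-O7 is drawn as a double bond on both sides of the reaction. C10 is now a carbonyl carbon, bonded to O8, to C3 and to the pentafluorophenyl group. C3 still carries its chlorine atom and stands between C10 and C2, and C2 is doubly bonded to both C3 and O7. No bond to the chlorine atom or to the pentafluorophenyl group is on the list of changes.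

A bond's progress is the share made of its change in Wiberg bond order from end to end of the path; the energies, electronic, in the gas phase, at B3LYP-D3(BJ)/def2-SVP, count from the minimum at the reactant end of the path. The step has a barrier of 30.0 kcal/mol and a reaction energy of +21.2 kcal/mol. At the saddle point O8-C5 measures 2.16 Å (bond order 0.19) and C5-C2 measures 2.09 Å (bond order 0.35). The 158 steps of its class, computed alike, have a median of 69% for how far the two breaking bonds have come at the saddle point, and eight of ten lie between 65% and 74%; here it is 71% on the mean: this step lies inside that span. Halved at the median of their reaction energies, +18.8 kcal/mol, these steps show a median of 67% at the saddle points of the less uphill half and of 72% in the other half: in this class the bonds have come less far at the saddle points of the less uphill steps; this step is of the more uphill half. Its class beside two others computed alike, in the order of their median reaction energies; each gives that median and the median of how far the bonds have come at the saddle points: 405 steps of the kind a 1,3-dipolar cycloaddition of a sulfine (a thiocarbonyl oxide) to an alkyne: -57.5 kcal/mol, 30%; 195 steps of the kind a rearrangement of an isocyanide to a nitrile: -19.3 kcal/mol, 61%; this step's own class, 158 steps: +18.8 kcal/mol, 69%. In 78 of every 100 steps of this step's class the bond that stands in O8-C5's place is further along at the saddle point than the one in C5-C2's, in 0 the other way round; in 22 the two are level or no call can be made; in this step O8-C5 is the further along. On a next step of this step's class allow for 5 points to either side of the class's median: eight of ten or more of its steps lie within that; less far the less uphill that next step is. At the more reliable ωB97M-V/def2-TZVP the median reaction energy for the 1,3-dipolar cycloaddition of a sulfine to an alkyne would be about -50 kcal/mol in place of -57.5 kcal/mol.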